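Start with what hangs on the reacting atoms in `c1ccc([C:6]#[N+:2][S-:5])cc1.C[C:9]#[C:1]c1cccnc1>>C[c:9]1[c:6](-c2ccccc2)[n:2][s:5][c:1]1-c1cccnc1`. On the left-hand partner a phenyl ring is attached to C6, and C6 is triple-bonded to N2, which carries the formal plus charge. N2 is joined to S5, which carries the formal minus charge. So this chain of three atoms has a phenyl group on one end and a bare sulfur on the other. The second partner is an alkyne with two different ends. C9 carries a methyl group. C1 carries a pyridine ring, attached through a ring carbon with one further carbon between that point and the ring nitrogen. That nitrogen appears unchanged in the product.

Now read the product for how the ends pair up. It is an isothiazole, a five-membered ring made of C9, C6, N2, S5 and C1. The methyl-bearing C9 is now bonded to the phenyl-bearing C6, and the pyridine-bearing C1 is now bonded to S5. Going round the ring, C6 has the phenyl group, C9 the methyl group and C1 the pyridine ring, while N2 and S5 carry nothing. Every heavy atom of both partners is in the product, and the formal charges of the left-hand partner are gone. The nitrogen-sulfur link is there on both sides of the arrow. Two bonds form, C6-C9 and S5-C1, in the same step.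

How high is the barrier to this ring closure?

No structure was relaxed in a solvent: each number there rests on single points at the gas-phase geometries and is set against the gas phase; energies are electronic, at B3LYP-D3(BJ)/def2-SVP, the barrier counted from the complex of the two partners; 0.5 kcal/mol or less counts as about the same. For this ring closure the calculation gives a barrier of 20.4 kcal/mol in the gas phase. The saddle point in question is the one on the way to the ring with S5 bonded to C1. Acetonitrile raises the barrier by 0.8 kcal/mol in the conductor-like model and raises it by 1.1 kcal/mol in SMD. Toluene raises the barrier by 0.4 kcal/mol in the conductor-like model and raises it by 0.7 kcal/mol in SMD: the first counts as about the same as in the gas phase. Acetonitrile and toluene leave the barrier about where the other does, 0.4 kcal/mol apart, both in the conductor-like model. The charges are IAO charges. The labelled atoms are C6, N2 and S5 of the phenyl-bearing partner and the two alkyne carbons C9 and C1: C6-C9 and S5-C1 form, and the triple bonds C6-N2 and C9-C1 become ring bonds. The labelled atoms bear about as much charge, whatever its sign, at the transition state as at the reactant end of the path. Of every 100 steps computed alike whose labelled atoms bear about as much charge, signs aside, at the transition state, acetonitrile in the conductor-like model lowers the barrier in 46, leaves it about the same in 36 and raises it in 18: this step is one of the 18 with the higher barrier; in SMD acetonitrile raises this step's barrier.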